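Exam question: for the step `CC[C:7]#[N+:2][O-:3].C[C:4](C1CC1)=[CH2:1]>>CC[C:7]1=[N:2][O:3][C@@:4](C)(C2CC2)[CH2:1]1`, how long are the two new contacts at the transition state, how far along the path does that transition state stand, and how high is the barrier?

The forecaster reasoned that C7 should be the more electrophilic end of its molecule and that C1 should be the more accessible carbon. As drawn, from left to right, this step is a 1,3-dipolar cycloaddition of a nitrile oxide to an alkene. Partner A is `CC[C:7]#[N+:2][O-:3]`, which bears N2, O3 and C7, and partner B is `[CH2:1]=[C:4](C)C1CC1`, which bears C1 and C4. Two bonds form, C7-C1 and O3-C4, and the drawn product has a ring of five atoms: C7, N2, O3, C4 and C1. C7 bears an ethyl group, C4 bears a methyl group and a cyclopropyl ring, and C1 is a terminal methylene carbon.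

The forecaster argued that O3 would have to reach a carbon flanked by two alkyl groups. The forecaster expected the C7-C1 contact at the transition state to be the shorter of the two and the O3-C4 contact to be the longer one. It pictured the new bonds at that point as still long and the dipole as only slightly bent. The forecaster judged the step strongly exergonic and concluded that the transition state should come early. For the barrier the forecaster reasoned that two molecules joining should pay an entropy penalty on top of the electronic barrier. It assumed that the two groups on C4 would add some further cost at the oxygen end.

Now the answer from the calculation, beginning with the geometry. The new ring in the product has a C7-C1 distance of 1.51 Å at the product end of the path and an O3-C4 distance of 1.47 Å. The optimised saddle point has a C7-C1 distance of 2.20 Å at the transition state. The forecast of 2.20 Å for C7-C1 turned out exactly right, which counts as a hit. The other contact stands at an O3-C4 distance of 2.44 Å. The forecast of 2.42 Å for O3-C4 turned out 0.02 Å too short, which counts as a hit.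

How far have the bonds come in electronic terms? The bond orders are of Wiberg's kind, in the IAO basis and the charges are IAO charges, at B3LYP-D3(BJ)/def2-SVP. The optimised structure carries a C7-C1 bond order of 0.29 at the transition state and an O3-C4 bond order of 0.17. Inside the partners the calculation finds a C7-N2 bond order of 2.12, an N2-O3 bond order of 1.39 and a C1-C4 bond order of 1.62. C7-C1 has covered 29% of the way to its product bond order, and O3-C4 has covered 19% of the way to its product bond order. On average the two forming bonds stand at 24% of their change in bond order. The blind forecast that the transition state would be early holds: the transition state is early. Electron flow between the partners comes next: partner B has given up 0.05 e of charge at the transition state, and partner A has taken up 0.05 e of charge at the transition state. The path has a single stage.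

The remaining questions concern energy, and unless the sentence names something else, read every energy as free energy (harmonic, 1 atm) at B3LYP-D3(BJ)/def2-TZVP on geometries from B3LYP-D3(BJ)/def2-SVP in the gas phase and every barrier as measured from the separated molecules. What does it cost each partner to take up its saddle-point shape? The electronic distortion energy of partner B at B3LYP-D3(BJ)/def2-SVP in the gas phase, 4.4 kcal/mol, is smaller than that of partner A, 17.4 kcal/mol. The 17.4 kcal/mol of electronic energy to distort partner A, the 4.4 kcal/mol of electronic energy to distort partner B and the electronic interaction energy of -13.7 kcal/mol between them add up to the barrier of 8.1 kcal/mol in electronic energy above the separated molecules at B3LYP-D3(BJ)/def2-SVP in the gas phase. The step as a whole comes with a reaction energy of -23.3 kcal/mol in free energy (harmonic, 1 atm) between the separate, relaxed molecules of the two sides at B3LYP-D3(BJ)/def2-TZVP//B3LYP-D3(BJ)/def2-SVP in the gas phase.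

That leaves the barrier in free energy. On the geometries optimised at B3LYP-D3(BJ)/def2-SVP, the saddle point's and those of the minima on both sides, the barrier in free energy (harmonic, 1 atm) above the separated molecules in the gas phase comes to 20.8 kcal/mol at B3LYP-D3(BJ)/def2-SVP, 19.7 kcal/mol at B3LYP-D3(BJ)/6-31G(d), 21.4 kcal/mol at PBE0-D3(BJ)/def2-SVP, 27.4 kcal/mol at ωB97X-D/def2-TZVP and 23.6 kcal/mol at B3LYP-D3(BJ)/def2-TZVP. The blind forecast of 23.0 kcal/mol for the barrier in free energy (harmonic, 1 atm) above the separated molecules at B3LYP-D3(BJ)/def2-TZVP//B3LYP-D3(BJ)/def2-SVP in the gas phase turned out 0.6 kcal/mol too low, which counts as a hit. With the geometries unchanged, a better level, ωB97M-V/def2-TZVP, gives this step a reaction energy of -34.9 kcal/mol in free energy.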